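The forecaster thought of one thing on seeing `[CH2:4]([Br:1])CCC[N:8](C1CN(C1)c1c(c2n(-c3c(F)cc(c(n3)N)F)cc(c(=O)c2cc1F)C(=O)O)C)C(C)(C)C>>OC(=O)c1cn(c2c(c(c(F)cc2c1=O)N1CC(C1)[N+:8]1([CH2:4]CCC1)C(C)(C)C)C)-c1c(cc(c(n1)N)F)F.[Br-:1]`: the lone pair of N8 should attack C4 from the back while bromide leaves. Read left to right, the step is a cyclisation in which an amine expels bromide from its own chain. N8-C4 forms and C4-Br1 breaks in the same step. The reactant is neutral, and the products are a cation and the bromide anion. The cation bears a new five-membered ring.

What should set the height of the barrier? The forecaster reasoned that the change from a neutral molecule to a separated cation and anion would be the main source of the barrier. It thought that only the attraction between the ammonium centre and the departing bromide would offset that cost. The forecaster reasoned that the tether would help only by removing the need to bring two partners together. It expected the tert-butyl group on N8 to hinder the approach to C4. It thought that part of this penalty should be paid in the reactant already, so that the two effects should partly cancel. The forecaster judged bromide to be a good leaving group and the amine to be a strong donor.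

How long should the two changing bonds be at the transition state? The forecaster reasoned that the transition state should be late, so C4-Br1 should be greatly stretched there. It expected N8-C4 to be fairly short, and it expected that bond to be slightly longer than usual because of the hindrance from the tert-butyl group.

What is the barrier? The measure is gas-phase electronic energy, from the minimum on the reactant side, save where noted. A neural network potential named OrbMol v2 supplied both geometries and energies. The step requires a 24.6 kcal/mol barrier. The blind forecast of 27.0 kcal/mol for the barrier turned out 2.4 kcal/mol too high. For the step as a whole, the calculation reports a reaction energy that comes to 1.7 kcal/mol from one end of the path to the other, the products lying together as an ion pair. A single starting conformer underlies the barrier.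

What does the bonding look like at the transition state? GFN2-xTB provided the bond orders, of Wiberg's kind. The saddle point shows a bond order of 0.34 for N8-C4 at the saddle point beside a bond order of 0.52 for C4-Br1.

What of the new bond? The optimised transition state has N8-C4 measuring 2.07 Å at the saddle. The forecast of 2.05 Å for N8-C4 came out 0.02 Å too short. The product shows an N8-C4 distance of 1.53 Å at the path's end.

And the bond to bromine? The reactant has C4-Br1 measuring 1.95 Å in the path's first minimum, and the transition state has C4-Br1 of length 2.54 Å at the saddle point. The forecast of 2.60 Å for C4-Br1 was 0.06 Å too long. The potential approximates ωB97M-V/def2-TZVPD. The reaction energy is uphill only because nothing solvates the ions in the gas phase: in a polar solvent such a ring closure runs downhill, to the ammonium salt.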